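`N#CC[N:3]=[N+:1]=[N-:9].C[C:2]1=[CH:4]C1`

On the azide side, the group next to the reacting nitrogen is a cyanomethyl group: N3 carries a methylene carbon, and that carbon carries the cyano group. On the alkene side, C2 carries a methyl group and C4 carries one hydrogen. Both of these carbons are also bonded to the ring methylene carbon, the third atom of a three-membered ring.

The azide is `N#CC[N:3]=[N+:1]=[N-:9]`, a chain of three nitrogens: N3 on the carbon side, N1 in the middle with the formal positive charge, and N9 at the end with the formal negative charge. The alkene is `C[C:2]1=[CH:4]C1`, a cyclopropene whose ring double bond runs between C2 and C4.

The two ends of the azide chain join the two ends of that double bond. The new bond N3-C4 forms at the alkene carbon that bears the hydrogen, and the new bond N9-C2 forms at the alkene carbon that bears the methyl group. In the same step, N3-N1 drops to a single bond and C4-C2 drops to a single bond. At the transition state, the reacting atoms N3, N1, N9, C2 and C4 form a ring of five atoms.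

The product is `C[C@:2]12C[C@H:4]1[N:3](CC#N)[N:1]=[N:9]2`. Its five-membered ring holds N3, N1, N9, C2 and C4, and a double bond joins N1 to N9 in that ring. The three-membered ring stays in place and shares the bond between C2 and C4 with the new ring. The cyanomethyl group ends up on the ring nitrogen N3, which is also bonded to N1 and C4. The methyl group ends up on C2, a carbon with no hydrogen, bonded to N9, C4 and the ring methylene carbon. C4 keeps its hydrogen. The cyano group is unchanged as drawn.

For this reaction's class there is a card, counted over 52 reactions that we computed ourselves; as drawn, each is a 1,3-dipolar cycloaddition of an azide to an alkene, and each has a path that joins its two ends; all of them pair an azide with a cyclopropene. A barrier counts from the separated molecules; all energies are electronic, at ωB97M-V/def2-TZVP//B3LYP-D3(BJ)/def2-SVP in the gas phase. The card's barriers have a median of 14.8 kcal/mol; eight of ten lie between 13.7 kcal/mol and 15.8 kcal/mol. How far such an estimate carries, the members show: left out in turn and given the median of the others, they are missed by 0.9 kcal/mol on the mean; for 90% of them the estimate lies within two kcal/mol. Left out in its turn, this reaction is given 14.8 kcal/mol. The calculation gives a barrier of 14.7 kcal/mol. This barrier lies inside the span in which eight of ten of the card's barriers lie. At 0.1 kcal/mol too high, the estimate's miss is smaller than the card's mean error of 0.9 kcal/mol. At the saddle point, for N3-C4 eight of ten of the card's reactions have 2.21 Å to 2.31 Å, the card estimates 2.25 Å, and the calculation gives 2.28 Å; for N9-C2 eight of ten of the card's reactions have 2.19 Å to 2.26 Å, the card estimates 2.23 Å, and the calculation gives 2.26 Å. As judged by how far its bonds have changed, the saddle point is early.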